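In `[H]/N=[C:1](\N)[NH:2][CH2:6][NH2:8]` the carbon C1 carries three nitrogen atoms: an imine nitrogen with one hydrogen, an amino group, and N2. N2 bears one hydrogen and is joined to the methylene carbon C6. C6 in turn holds the terminal amino nitrogen N8. C1, N2, C6 and N8 thus make a chain, with N8 at one end and C1 at the other.

Which bonds have to change to reach `[CH2:6]=[NH:2]` and `N=[C:1](N)[NH2:8]`? In the products N8 sits on C1, and N2 stays with C6. The bond C1-N8 forms. The bond N2-C1 breaks, and C6-N8 breaks as well. C6-N2 rises to a double bond. The amino group changes places with N2 on C1, and the methylene unit leaves with N2.

What shape does the saddle point have? The four reacting atoms C1, N2, C6 and N8 form a ring of four atoms there. The saddle point and the minima on both sides of it were optimised at B3LYP-D3(BJ)/def2-SVP in the gas phase.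

How high is the barrier of this step, and what does each of the other levels give for it? One convention comes in front of the energies: what follows is electronic energy at B3LYP-D3(BJ)/def2-SVP in the gas phase wherever nothing else is named, with each barrier counted from the minimum at the reactant end of the path. For the exchange at C1, with the saddle point and the minima on both sides kept as optimised at B3LYP-D3(BJ)/def2-SVP, the barrier in electronic energy above the minimum at the reactant end of the path in the gas phase comes to 62.2 kcal/mol at B3LYP-D3(BJ)/def2-SVP, 63.2 kcal/mol at B3LYP/def2-SVP, 62.7 kcal/mol at M06-2X/def2-TZVP and 61.6 kcal/mol at ωB97M-V/def2-TZVP.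

What separates the two ends of the path? At the geometry's own level the step has a reaction energy of 8.3 kcal/mol in electronic energy between the minima at the two ends of the path at B3LYP-D3(BJ)/def2-SVP in the gas phase. The next level gives a reaction energy of 7.3 kcal/mol in electronic energy between the minima at the two ends of the path at B3LYP/def2-SVP//B3LYP-D3(BJ)/def2-SVP in the gas phase. Then comes a reaction energy of 10.2 kcal/mol in electronic energy between the minima at the two ends of the path at M06-2X/def2-TZVP//B3LYP-D3(BJ)/def2-SVP in the gas phase. The remaining level yields a reaction energy of 9.0 kcal/mol in electronic energy between the minima at the two ends of the path at ωB97M-V/def2-TZVP//B3LYP-D3(BJ)/def2-SVP in the gas phase.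

How does each barrier stand against that of the geometry's own level? Taking the levels in the same order, in electronic energy in the gas phase, the change from B3LYP-D3(BJ)/def2-SVP to B3LYP/def2-SVP//B3LYP-D3(BJ)/def2-SVP raises the barrier, counted from the minimum at the reactant end of the path, by 1.1 kcal/mol. For the second of them, in electronic energy in the gas phase, the change from B3LYP-D3(BJ)/def2-SVP to M06-2X/def2-TZVP//B3LYP-D3(BJ)/def2-SVP moves the barrier, counted from the minimum at the reactant end of the path, by 0.5 kcal/mol, which counts as about the same. For the third, in electronic energy in the gas phase, the change from B3LYP-D3(BJ)/def2-SVP to ωB97M-V/def2-TZVP//B3LYP-D3(BJ)/def2-SVP moves the barrier, counted from the minimum at the reactant end of the path, by 0.5 kcal/mol, which counts as about the same.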